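`c1(S(=O)(C)=O)ccc(cc1)-n1nc(c[c:2]1[CH:7]1[CH2:1][CH2:5][N:3](C(Nc2c(cccc2)CC)=O)[CH2:4][CH2:6]1)C`

Look first at the piperidine ring, the atoms C5-C1-C7-C6-C4-N3, for this is the part that moves. Here is the whole molecule: `c1(S(=O)(C)=O)ccc(cc1)-n1nc(c[c:2]1[CH:7]1[CH2:1][CH2:5][N:3](C(Nc2c(cccc2)CC)=O)[CH2:4][CH2:6]1)C` What happens to that ring? What happens here is a piperidine ring leaving its chair. Its nitrogen N3 carries the urea carbonyl, and C7 carries the pyrazole through C2. A neural network potential named OrbMol v2 provided the energies and geometries. Where does the motion begin? The chair is the one in which C2 on C7 is equatorial. Where does it go? The ring begins as a chair and finishes as a boat-like form. The step ends before the opposite chair, which was not computed.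

The forecaster began at N3 and judged that nitrogen nearly flat, its lone pair delocalised into the urea carbonyl. A flattened nitrogen removed some of the torsional strain a saturated carbon brings, so the ring seemed a little easier to twist than plain cyclohexane, with barrier and end state both slightly lowered. The road to the twist-boat had to cross a half-chair-like region with eclipsing along C1-C7, C7-C6 and the bonds beside them, and the forecaster placed the main cost in these carbon-carbon torsions. The pyrazole on C7 started equatorial and could stay pseudo-equatorial in a suitable twist-boat, adding little penalty. Its neighbouring aryl sulfone ring, turned out of the pyrazole plane, seemed likely to brush the hydrogens on C1 and C6 as C7 puckered, a small extra cost at the top and in the product. The urea plane stayed conjugated, strain between the carbonyl and the hydrogens on C4 and C5 changed little, and the distant ethylphenyl group was judged a spectator. The forecaster then committed to a figure for the barrier and to a twist-boat lying some way above the chair.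

Turn now to the calculation. The potential was built to copy ωB97M-V with def2-TZVPD. Fix your reference before you read any figure. Counting starts at the starting form, with gas-phase electronic energy. What must the ring pay to leave its start? It pays a climb of 10.4 kcal/mol to the saddle point. The path began from one starting conformer. How did the forecast fare on that climb? The guess for the barrier, 10.0 kcal/mol, proved 0.4 kcal/mol too low. What does the ring itself do along the path? The angle sum at N3 moves from about 350° through 360° at the top to about 360°. The total pucker of the ring moves from 0.57 Å through 0.55 Å at the top to 0.70 Å. Where does the path end? The second minimum sits 8.1 kcal/mol above the first. From there you face a barrier of 2.3 kcal/mol for the way back. And the forecast of that end? The guess for end minus start, 5.2 kcal/mol, came out 2.9 kcal/mol too low.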